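Bonds made and broken, by atom label, in this one: `O=[C:4]1[CH:3]=[CH:9][C@:8]1(F)C(F)(F)F>>O=[C:4]=[CH:3]/[CH:9]=[C:8](\F)C(F)(F)F`. The step drawn here, read from left to right, is an electrocyclic ring opening of a cyclobutenone to a vinylketene.

Reactant: a four-membered carbon ring, with C4, C3, C9 and C8 in that order around it. C4 is the carbonyl carbon and carries the exocyclic oxygen. C3 and C9 each carry one hydrogen and share the ring's double bond. C8 is the saturated ring carbon and the one stereocentre drawn; it bears a fluorine and a trifluoromethyl group and is linked to C4 and C9. So C8 has no hydrogen, and both substituents sit on that one atom, right next to the carbonyl carbon. Nothing is charged on either side and no second molecule takes part. The atoms are the same left and right, so the product is an isomer of the reactant.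

Now the changes. C4-C8 breaks, and that is the one bond lost; no bond forms between atoms that were apart. The other three changes are changes of order along the chain C4, C3, C9, C8. C4-C3 rises to a double bond. C9-C8 rises to a double bond. C3-C9 drops to a single bond. The oxygen stays on C4, the fluorine and the trifluoromethyl group stay on C8, and the hydrogens stay on C3 and C9.

New in the product: the ring is gone, and the open chain ends in a ketene unit at C4, which now bears two double bonds, one to oxygen and one to C3. At the other end, C8 is a vinylic carbon and no longer a stereocentre. The C9-C8 double bond is drawn with a defined geometry, the fluorine on the same side as C3 and the trifluoromethyl group on the side of the hydrogen on C9.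

Both barriers count from the reactant at its lowest located minimum, at B3LYP-D3(BJ)/def2-SVP, with geometries and harmonic frequencies of that level, as an ideal gas at 298.15 K and 1 atm; in this class one molecule passes through the saddle point. A Gibbs free energy of activation adds to the electronic barrier the changes in zero-point energy, thermal enthalpy and, times minus the temperature, entropy. In electronic energy 31.9 kcal/mol, in free energy 29.9 kcal/mol: this reaction's correction comes to -2.0 kcal/mol. The entropy term alone comes to -0.4 kcal/mol: a single molecule keeps its translation and nearly all its rotation on the way to the saddle point. Over 606 counted reactions of the class: a median of -1.8 kcal/mol, -2.4 kcal/mol to -1.3 kcal/mol for four in five; here it lies inside that range. Taking 1.8 kcal/mol off the electronic barrier of each of these reactions gave the one in free energy to within 0.6 kcal/mol in at least four cases in five: the margin to keep. 31.9 kcal/mol less 1.8 kcal/mol leaves 30.1 kcal/mol; computed: 29.9 kcal/mol; the gap, 0.2 kcal/mol, lies inside the margin.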